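The bond to be broken in `CC(C)C[C:8]1=[CH:3][C:7](C)(C)[S:6][CH:1]=[CH:9]1>>CC(C)C/[C:8]([CH:3]=[C:7](C)C)=[CH:9]/[CH:1]=[S:6]` is S6-C7, and no bond forms between atoms that are apart in the reactant; the other changes drawn are changes of bond order along the ring. The step drawn here, read from left to right, is a six-electron ring opening of a 2H-thiopyran, in which the bond from sulfur to the saturated ring carbon breaks, to an open-chain thiocarbonyl compound with a cis middle double bond. The reactant is a six-membered ring of five carbons and one sulfur, in which S6 is joined to C7 and C1. C7 is the ring carbon that bears two methyl groups, C8 bears an isobutyl group, and C1, C3 and C9 bear one hydrogen each. The two ring double bonds are drawn at C3-C8 and C9-C1, with C8-C9 single between them. In the open-chain product, C3-C8 and C9-C1 each drop to a single bond, while S6-C1, C7-C3 and C8-C9 each rise to a double bond. S6 now bears C1 alone as a terminal thiocarbonyl sulfur, and C7 ends the other arm of the chain, carrying its two methyl groups on a new double bond. Electronic energies in the gas phase, barriers from the reactant at its lowest located minimum; both levels on geometries from B3LYP-D3(BJ)/def2-SVP. From M06-2X/def2-TZVP to ωB97M-V/def2-TZVP this step's barrier goes from 29.2 kcal/mol to 30.5 kcal/mol: by +1.3 kcal/mol. The moves of 290 steps computed alike in its class have the median +1.2 kcal/mol; eight of ten moves range from +0.8 kcal/mol to +1.4 kcal/mol: this step lies inside that span. On a next step computed alike the M06-2X/def2-TZVP barrier and the class's median together estimate the barrier that ωB97M-V/def2-TZVP would give, allowance 0.4 kcal/mol: among the steps counted the allowance covered eight of ten or more. By themselves this step's two barriers differ by 1.3 kcal/mol; counting the median in, the sum is 30.4 kcal/mol, the distance 0.1 kcal/mol: within the allowance. The 290 steps counted include this step.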